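A: Read the reactant `C[N:6]1[C:3](=O)[C:5]1(C)[N:9](C)C` as drawn. There is a three-membered ring made of N6, C3 and C5. N6 bears a methyl group, C3 is a carbonyl carbon, and C5 bears a methyl group and the dimethylamino nitrogen N9.

B: And the product `C/[N:6]=[C:5](/C)[C:3](=O)[N:9](C)C`?

A: It is an open chain. N9 is bonded to the carbonyl carbon C3, giving a dimethylamide group, and C5 is doubly bonded to N6, which keeps its methyl group. The bond between C3 and C5 stands in both drawings.

B: So list the changes.

A: N9-C5 breaks and C3-N6 breaks. N9-C3 forms. C5-N6 rises to a double bond. The dimethylamino group changes its place from one carbon to the neighbouring one, and the ring opens.

B: The reacting atoms are N9, C5, N6 and C3. What shape do they make at the saddle point?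

A: A ring of four atoms. N9 is held by both carbons there, so the open questions concern distances. How long are the three bonds to be made or lost?

B: Go on.

A: The calculation gives N9-C5 at 1.67 Å and C3-N6 at 1.91 Å and N9-C3 at 1.92 Å at the transition state.

B: Lengths of different kinds of bond are awkward to set side by side. What do the bond orders say?

A: A word on definitions: charges are IAO charges and bond orders are Wiberg bond orders in the IAO basis, at B3LYP-D3(BJ)/def2-SVP on the data set's geometries. For the two breaking bonds, the bond order of N9-C5 at the transition state, 0.66, is larger than that of C3-N6, 0.40.

B: Which of those two breaking bonds has changed by the greater share?

A: On the ring bond and the bond to the amino group: C3-N6 is further along than N9-C5 at the transition state. As shares, C3-N6 has made 69% of its change in bond order at the transition state, and N9-C5 has made 34% of its change in bond order.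

B: And the new bond to the carbonyl carbon, against the ring bond it replaces?

A: The calculation finds that at the transition state, C3-N6 is further along than N9-C3, and N9-C3 has made 29% of its change in bond order at the transition state.

B: Does the nascent double bond show itself?

A: The calculation gives a bond order of 1.20 for C5-N6.

B: Which side does the saddle point look like overall?

A: By the average, the three forming and breaking bonds have made 44% of their change in bond order on average, and this is a central transition state.

B: Where does the charge lie on the ring nitrogen and the carbonyl carbon as their bond is lost?

A: The calculation puts a charge of -0.46 e on N6 at the transition state and a charge of 0.48 e on C3.

B: Now the energies. State the convention.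

A: Here energies are given in electronic energy at B3LYP-D3/TZVP in the gas phase, unless something else is named, and a barrier is counted from the reactant as the data set optimised it on its own. The RGD1 data set gives the energies, at B3LYP-D3/TZVP; ours, on the set's geometries, are the bond orders and charges, at B3LYP-D3(BJ)/def2-SVP; the set assigned the saddle point to this reaction with a trained classifier, and it reports no path followed from it at a DFT level. The data set lists this step in the opposite direction: the side told here as the reactant is the one that it lists as the product, and the barrier told here is counted from the data set's own energies of the saddle point and of that side.

B: How high is the climb?

A: The calculation gives a barrier of 55.2 kcal/mol in electronic energy at B3LYP-D3/TZVP in the gas phase (above the reactant as the data set optimised it on its own).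

B: How do the two sides compare?

A: The calculation gives a reaction energy of -32.2 kcal/mol in electronic energy at B3LYP-D3/TZVP in the gas phase (between the molecules of the two sides, each as the data set optimised it on its own).

B: And the way back?

A: For that the calculation gives a reverse barrier of 87.4 kcal/mol in electronic energy at B3LYP-D3/TZVP in the gas phase (above the product as the data set optimised it on its own).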